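The bonds that have to be made and broken carry their atom labels in the reaction as drawn: `N[C@@H:7]([CH:6]=O)[C@@H:1](N)[CH:5]=O>>N/[CH:7]=[CH:1]/N.O=[CH:6][CH:5]=O`. The steps of one class all share one pattern of changing bonds between the same elements; in this step a carbon-carbon bond forms, two carbon-carbon bonds break and a carbon-carbon single bond becomes a double bond; the members are steps that start from one molecule, taken from two public data sets and computed anew. In the steps of one class the same bonds change and the same ones share an atom; the members have at most 10 non-hydrogen atoms. The reactant `N[C@@H:7]([CH:6]=O)[C@@H:1](N)[CH:5]=O` is one open chain of four carbons, running C6, C7, C1, C5. Its two ends, C5 and C6, are aldehyde carbons, each bearing one hydrogen and a doubly bonded oxygen. Its two inner atoms, C1 and C7, are stereocentres, with the configuration drawn at both, and each bears one hydrogen and one amino group. The two halves of the chain have the same constitution. All three carbon-carbon single bonds of the chain take part in the step: C1-C5 breaks, C7-C6 breaks, and C1-C7 rises to a double bond. C5-C6 forms between the two aldehyde carbons, which stand at opposite ends of the chain in the reactant. At the saddle point the reacting atoms C1, C5, C6 and C7 form a ring of four atoms. One molecule gives two. In `N/[CH:7]=[CH:1]/N`, C1 and C7 share the new double bond, and their amino groups are drawn trans across it. In `O=[CH:6][CH:5]=O`, which is glyoxal, the new bond joins C5 and C6, and each of these carbons keeps its hydrogen and its oxygen. The two barriers are taken from the minimum at the reactant end of the path; one level serves throughout, B3LYP-D3(BJ)/def2-SVP, for geometries and harmonic frequencies too; free energies are for an ideal gas at 1 atm, 298.15 K; in this class one molecule passes through the saddle point. Zero-point energy, thermal enthalpy and entropy all change on the way up; the first two changes, and minus the temperature times the third, make the electronic barrier a free energy of activation. This step's barrier goes from 56.4 kcal/mol in electronic energy to 54.8 kcal/mol in free energy: by -1.6 kcal/mol. Among 406 steps of this class the correction runs from -3.5 kcal/mol to -1.0 kcal/mol in four cases of five, with -2.1 kcal/mol as its median; the step told here lies inside that range. For a further step of the class: its electronic barrier less 2.1 kcal/mol, margin 1.4 kcal/mol: enough in at least four of five counted steps. Applied here the rule yields 54.3 kcal/mol, the calculation 54.8 kcal/mol; that leaves 0.5 kcal/mol, which is inside the margin.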